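Which groups sit next to the metal in this step? Here is the step, an acetyl indolizine meeting an iridium hydride: `Cc1c([C:5](C)=[O:1])cc2cccn2c1C(=O)c1ccc(Cl)cc1.[IrH+:6]<-1<-2<-3<-4<-5(<-[cH-]6[cH]4[cH]1[cH]3[cH]62)[O:7]CC[NH:4]5C>>Cc1c([C@H:5](C)[OH:1])cc2cccn2c1C(=O)c1ccc(Cl)cc1.[Ir+:6]<-1<-2<-3<-45(<-[cH]6[cH]1[cH]4[cH-]2[cH]36)[O:7]CC[N:4]5C`. At the start Ir6 carries cyclopentadienyl and an amino alkoxide. An ethylene bridge joins O7 to N4, and that chain completes a chelate ring with Ir6. N4 also carries a methyl group and H4, while H6 is bonded directly to Ir6. The charges drawn on the metal and on its ring cancel, and the complex is neutral. The step is the reduction of a carbonyl group by an iridium hydride and the amine bound beside it. On the partner, C5 and O1 make up the carbonyl of the acetyl group, and the indolizine also bears a methyl group beside that acetyl group and a chlorobenzoyl group. The two molecules form one complex at the start and at the end. The source of structures and energies is a neural network potential, OrbMol v2. By the drawing, C5-H6 and O1-H4 form, and Ir6-H6 and N4-H4 break. The aromatic ring on C5 points away from the ring ligand of Ir6, and the opposite arrangement was not computed.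

The forecaster saw the structures, the type of step, the method and a remark on the start, and no number. The forecaster took the iridium hydride for electron rich, with cyclopentadienyl and the alkoxide both pushing density onto the metal, which made H6 strongly hydridic and left H4 acidified. It pictured a hydrogen-bonded encounter pair at the start, and an outer-sphere path in which hydride transfer led and proton transfer followed closely. It judged the ketone only moderately electrophilic, as the fused pyrrole ring donated into it, while the neighbouring ring methyl turned the carbonyl partly out of conjugation. With the hydrogen bond already paid for in the start and little crowding expected, it looked for a low barrier. It weighed the new carbon-hydrogen and oxygen-hydrogen bonds against the lost carbonyl pi bond and an unsaturated amido metal, and called the step slightly uphill. It reasoned that a mildly uphill step put the saddle somewhat late, with the new bond to H6 still long and Ir6-H6 moderately stretched.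

Now set that reasoning beside the calculation. OrbMol v2 approximates ωB97M-V/def2-TZVPD, and a small network trained at this level on like steps corrected its electronic energies. One caution before the energies: electronic energies hold no zero-point energy, and a hydrogen moves in this step. The measure is gas-phase electronic energy, from the starting form. The step needs a climb of 25.9 kcal/mol to the saddle point. The start is one located arrangement of the partners, in one conformer, which need not be the lowest. On the barrier the forecaster offered 10.0 kcal/mol, which is 15.9 kcal/mol too low. The step ends 5.0 kcal/mol above its start. The guess for end minus start, 4.0 kcal/mol, turned out 1.0 kcal/mol too low. That leaves a barrier of 20.9 kcal/mol for the way back.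

Now turn to the geometry, and keep the drawing in front of you. The hydride still bridges metal and carbon at the transition state, nearer to carbon, while the proton is on the move. Follow the hydride first. Ir6-H6 runs from 1.58 Å at the outset to 1.94 Å at the top. On Ir6-H6 in the transition state the forecaster said 1.75 Å, which is 0.19 Å too short. C5-H6 passes from 1.22 Å at the top to 1.10 Å at the finish. On C5-H6 at the transition state the forecaster named 1.50 Å, which is 0.28 Å too long. Next, follow the proton. At the outset N4-H4 is 1.02 Å, at the top 1.17 Å. The angle N4-H4-O1 is 170° at the top. O1-H4 is 0.97 Å at the finish. The saddle-point length of O1-H4 is left out, as the method fixes it less well. Then read the carbonyl, where the hydrogens arrive. At the top O1-C5 is 1.33 Å; it is 1.22 Å at the outset and 1.42 Å at the finish. Finally, look at the chelate on the metal. Ir6-N4 is 2.08 Å at the top, against 2.14 Å at the outset and 1.92 Å at the finish. Ir6-O7 moves from 2.06 Å at the outset to 1.99 Å at the top and to 1.97 Å at the finish.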